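The step `CC(C)/[C:7](=[C:2](\C)[N-:1][N+:3]#[C:8]C)[CH3:10]>>CC(C)[C:7](/[C:2](C)=[N:1]\[N:3]=[CH:8]\C)=[CH2:10]` has one bond to make, H10-C8, and one to break, H10-C10.

As drawn, from left to right, this step is a [1,6] shift of hydrogen from a methyl group, cis to the dipole on the far carbon of the vinyl group, to the nitrile carbon of an N-vinyl nitrile imine, giving an azine. This shift is one of two rival steps of this nitrile imine, and this calculation does not show it to beat the other, ring closure to a 4H-pyrazole.

What is the molecule on the left? It is a neutral nitrile imine with a formal plus charge on N3 and a formal minus charge on N1. C8 bears a methyl group and a triple bond to N3. N1 is joined to C2. C2 bears a methyl group and a double bond to C7. C7 carries an isopropyl group and C10, and C10 is a methyl carbon, with H10 as one of its three hydrogens.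

Where does H10 end up? H10 passes from C10 to C8, and C8 on the right holds H10 and its methyl group. N3-C8 is a double bond in the azine.

What becomes of the carbon chain between the two ends? C10-C7 rises to a double bond, which leaves C10 as a methylene end. C7-C2 drops to a single bond. C2-N1 rises to a double bond.

What is left of the charges? The azine on the right carries no formal charge on N1 or N3.

Both levels are run on one set of geometries, from B3LYP-D3(BJ)/def2-SVP; each reaction energy is taken between the reactant and the product, each at its lowest located minimum; the comparison is of electronic energies in the gas phase.

The reaction energy of this step is -20.1 kcal/mol at B3LYP-D3(BJ)/def2-SVP, -22.2 kcal/mol at B3LYP-D3(BJ)/def2-TZVP, a shift of -2.1 kcal/mol.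

Within the class, over 99 counted steps, the shift has a median of -1.4 kcal/mol, eight of ten from -1.9 kcal/mol to -0.7 kcal/mol; among those counted, this step lies under that span.

Given a further step of the class, the reaction energy at B3LYP-D3(BJ)/def2-TZVP is estimated as the one at B3LYP-D3(BJ)/def2-SVP less 1.4 kcal/mol, with a margin of 0.7 kcal/mol (how far that span reaches from its median); such a margin covers the move from one level to the other and says nothing of the error left at the second.

Applied to this step, the rule turns -20.1 kcal/mol into -21.5 kcal/mol (less 1.4 kcal/mol), where B3LYP-D3(BJ)/def2-TZVP gives -22.2 kcal/mol; the difference, 0.7 kcal/mol, is inside the margin; the rule aside, 2.1 kcal/mol separates the value at B3LYP-D3(BJ)/def2-SVP from the value at B3LYP-D3(BJ)/def2-TZVP; since the margin is the span's longer side, a step beyond the end nearer the median can still lie inside it.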